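Which bonds change when dichlorocarbene adds to the alkyne end of this acetate ester, and how far does the barrier of that step differ from one calculation to another?

On one side stands `[Cl:2][C:1][Cl:4]`, in which carbon C1 bears the two chlorines Cl2 and Cl4 as its only substituents: C1 has two bonds, and the drawing gives it neither a hydrogen nor a formal charge. On the other side stands `[CH:6]#[C:8]CCOC(C)=O`. Its reacting atoms are the two carbons of the triple bond. C6 is the terminal one and bears a single hydrogen. C8 bears a chain of two methylene groups. The acetate group is bonded to that chain through its oxygen. The atoms of that chain carry no reaction labels, and each keeps its bonds from one side of the equation to the other.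

The reaction as drawn is `[Cl:2][C:1][Cl:4].CC(=O)OCC[C:8]#[CH:6]>>CC(=O)OCC[C:8]1=[CH:6][C@@:1]1([Cl:2])[Cl:4]`. In the product C1 is joined to C6 and to C8, so a three-membered ring closes. The two new bonds are C1-C6 and C1-C8, and none breaks as drawn. C6-C8 drops to a double bond, and that double bond lies inside the ring. C1 then has four bonds: two to the ring carbons and two to its chlorines. The hydrogen stays on C6 and the chain stays on C8. The product `CC(=O)OCCC1=CC1(Cl)Cl` is therefore a cyclopropene with both chlorines on one ring carbon and the acetate chain on the double bond.

No structure was relaxed in a solvent: each number there rests on single points at the gas-phase geometries and is set against the gas phase; energies are electronic, at B3LYP-D3(BJ)/def2-SVP, the barrier counted from the complex of the two partners; 0.5 kcal/mol or less counts as about the same. The addition of C1 to C6 and C8 has, in the calculation, a barrier of 3.7 kcal/mol in the gas phase. C1 is the atom that both new bonds share. In acetonitrile the conductor-like model raises the barrier by 0.1 kcal/mol and SMD lowers it by 0.5 kcal/mol: both count as about the same as in the gas phase. C6 and C8 are the two alkyne carbons that end up in the ring. In toluene the conductor-like model raises the barrier by 0.1 kcal/mol and SMD lowers it by 0.6 kcal/mol: the first counts as about the same as in the gas phase. In the conductor-like model the barrier comes out about the same in acetonitrile and in toluene: 0.0 kcal/mol apart. By charge is meant the IAO charge. The labelled atoms are C1 with its chlorines Cl2 and Cl4 and the alkyne carbons C6 and C8, and at them C1-C6 and C1-C8 form and C6-C8 drops to a double bond. The labelled atoms bear 0.15 e less charge, whatever its sign, at the transition state than at the reactant end of the path. In every 100 steps computed alike whose labelled atoms bear over 0.10 e less charge, signs aside, at the transition state, acetonitrile in the conductor-like model lowers the barrier in 31, raises it in 33 and leaves it about the same in 36: this step belongs to the 36 with about the same barrier; in SMD acetonitrile leaves this step's barrier about the same.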